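`c1ccc(C/[C:2](=[O+:1]/[O-:3])[CH2:6]c2ccccn2)nc1`

Two identical side arms sit on C2 of the carbonyl oxide in `c1ccc(C/[C:2](=[O+:1]/[O-:3])[CH2:6]c2ccccn2)nc1>>c1ccc(C/[C:2]([O:1][OH:3])=[CH:6]/c2ccccn2)nc1`: each is a methylene group carrying a pyridine ring, attached at the ring carbon next to the ring nitrogen.

As drawn, from left to right, this step is a 1,4-shift of a hydrogen from the syn alkyl group of a carbonyl oxide to its end oxygen.

Which atoms form the reacting chain? It runs C6, C2, O1, O3, four atoms in a row. C2 is double-bonded to O1, and O1 is singly bonded to the end oxygen O3. As drawn, O1 carries a formal positive charge and O3 a formal negative charge.

What sits on the carbon that gives up the hydrogen? C6 is the methylene carbon of one side arm. It is singly bonded to C2 and bears two hydrogens and a pyridine ring. The named hydrogen, H6, is the one that changes partner.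

Which bonds change? The H6-C6 bond breaks and the H6-O3 bond forms. The C6-C2 bond rises to a double bond, and the C2-O1 bond drops to a single bond.

What is new in the product? C2 now carries a hydroperoxy group, with the former H6 on O3, and is an alkene carbon. C6 is the other alkene carbon and bears one hydrogen and its pyridine ring. Neither oxygen carries a formal charge.

Both barriers count from the reactant at its lowest located minimum, at B3LYP-D3(BJ)/def2-SVP, with geometries and harmonic frequencies of that level, as an ideal gas at 298.15 K and 1 atm; in this class one molecule passes through the saddle point. Zero-point energy, thermal enthalpy and entropy all change on the way up; the first two changes, and minus the temperature times the third, make the electronic barrier a free energy of activation. -3.3 kcal/mol: that is the correction of this step, whose barrier is 19.0 kcal/mol in electronic energy and 15.7 kcal/mol in free energy. A lone molecule gives up neither its translation nor much of its rotation on the way up, so the entropy term stays small: -0.7 kcal/mol. Among 52 steps of this class the correction runs from -3.5 kcal/mol to -2.1 kcal/mol in four cases of five, with -2.5 kcal/mol as its median; the step told here lies inside that range. To estimate a further step of this class, take 2.5 kcal/mol off its electronic barrier and expect to be within 1.0 kcal/mol, as for at least four in five counted steps. Here: 16.5 kcal/mol with the median correction, 15.7 kcal/mol by the calculation: 0.8 kcal/mol apart, inside the margin.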